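Put yourself in the seat of someone who has only the drawing. The forecaster thought at once of a ring closure along a chain of four atoms. You can read that chain off the open reactant `C[C:9](/[N:4]=[CH:3]\C)=[C:2](N)N`. It runs from C2, which carries two amino groups, through C9 and N4 to C3, the carbon of the imine. Each of C9 and C3 carries a methyl group. The closed form is `C[C:9]1=[N:4][CH:3](C)[C:2]1(N)N`, a ring of four atoms. What has to happen to the bonds? The C2-C3 bond forms. C2-C9 drops to a single bond. C9-N4 rises to a double bond. C3-N4 drops to a single bond.

How high should the climb be? The forecaster reasoned that the two amino groups would push electron density from C2 toward the imine carbon C3. It reasoned that positive character growing at C2 would be steadied by both amino groups. That push and pull was expected to ease the closure. The forecaster argued that the tightness of a small ring should still keep the cost up, and that the amino groups would give up their conjugation as the ring closes.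

Where on the path should the saddle point lie? The forecaster expected the small ring to be costly in energy. It concluded that the transition state should therefore look like the closed ring, with the two ends of the chain already drawn in toward each other.

Now the calculation. Begin with geometry and bonding, and fix the terms before you read on: by bond order is meant the Wiberg bond order in the IAO basis, by charge the IAO charge, at B3LYP-D3(BJ)/def2-SVP. The calculation gives C2-C3 measuring 2.24 Å at the transition state, and at the far side C2-C3 measuring 1.58 Å at the product end of the path. How much of a bond is there at the saddle point? The calculation gives a C2-C3 bond order of 0.42 at the transition state, and C2-C3 stands at 42% of its change in bond order. Around the ring the calculation finds a C2-C9 bond order of 1.17, a C9-N4 bond order of 1.58 and a C3-N4 bond order of 1.30. What about the charges at the two ends of the chain? On the diamino carbon the calculation puts 0.18 e on C2 at the reactant end of the path and 0.16 e on C2 at the transition state. On the imine carbon it puts 0.01 e on C3 at the reactant end of the path and -0.07 e on C3 at the transition state. As for the course of the path, the path has a single stage, and the saddle point has a single imaginary frequency of 446i cm-1.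

You now need energies, and with them a convention: barriers are counted from the minimum at the reactant end of the path; unless something else is named they are given in electronic energy, in the gas phase, at ωB97M-V/def2-TZVP//B3LYP-D3(BJ)/def2-SVP. For the closure the calculation gives a barrier of 42.8 kcal/mol in electronic energy above the minimum at the reactant end of the path at ωB97M-V/def2-TZVP//B3LYP-D3(BJ)/def2-SVP in the gas phase. From open chain to ring it gives a reaction energy of 1.4 kcal/mol in electronic energy between the minima at the two ends of the path at ωB97M-V/def2-TZVP//B3LYP-D3(BJ)/def2-SVP in the gas phase.

Take the items one at a time. On the distance between the chain ends: the blind forecast of 2.05 Å for C2-C3 at the transition state came out 0.19 Å too short. On the place of the saddle point along the path: the blind forecast that the transition state would be late does not hold: this is a central transition state. On the height of the climb: the blind forecast of 32.0 kcal/mol for the barrier in electronic energy above the minimum at the reactant end of the path at ωB97M-V/def2-TZVP//B3LYP-D3(BJ)/def2-SVP in the gas phase came out 10.8 kcal/mol too low.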